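`C=C/[CH:5]=[C:3](/[CH:9]=C)[NH2:7]`

An amino group and a vinyl group sit on one carbon of a triene, C3, and the neighbouring carbon, C5, carries a hydrogen and a second vinyl group: `C=C/[CH:5]=[C:3](/[CH:9]=C)[NH2:7]>>C=C[CH:5]([CH:9]=C)[C-:3]=[NH2+:7]`. By its class are meant the steps of two public data sets, computed anew, that share its pattern of bonds formed, broken and changed in order between the same elements. The reactant is an open chain of six carbons with three double bonds, one at each end and one in the middle, and it carries no formal charge. The middle double bond is C3-C5. C3 bears no hydrogen. N7 is joined to C3 by a single bond and carries two hydrogens. C9 is the inner carbon of the vinyl group on C3, and it keeps its hydrogen and its double bond to its methylene end on both sides of the arrow. Both sides hold the same atoms, so this is the rearrangement of one molecule: one reactant, one product. The step takes the vinyl group off C3 and puts it on C5. C3-C9 breaks, and C5-C9 is the new bond. C3-C5 drops to a single bond, and C3-N7 rises to a double bond. The vinyl group that C5 already carries takes no part in these changes, and no hydrogen changes its place. At the saddle point C3, C5 and C9 form a ring of three atoms, and C3-N7 lies outside it. What is new in the product is a branched skeleton in place of the straight chain: C5 bears two vinyl groups and its hydrogen, and C3 bears only C5 and N7, with a formal negative charge on C3 and a formal positive charge on N7. Geometries from B3LYP-D3(BJ)/def2-SVP; on them electronic energies in the gas phase, barriers from the minimum at the reactant end of the path. This step's barrier is 72.9 kcal/mol at M06-2X/def2-TZVP and 73.2 kcal/mol at ωB97M-V/def2-TZVP: it moves by +0.3 kcal/mol. The class's own record, 116 steps computed alike: a median move of -0.3 kcal/mol, eight of ten from -1.1 kcal/mol to +0.6 kcal/mol: this step lies inside that span. The class's median move, -0.3 kcal/mol, is small: what counts on a next step of this class computed alike is the allowance: the barrier at M06-2X/def2-TZVP with the median added came within 0.9 kcal/mol of the barrier at ωB97M-V/def2-TZVP in eight of ten or more of these steps. This step's own sum, 72.6 kcal/mol, misses its barrier at ωB97M-V/def2-TZVP by 0.6 kcal/mol: within the allowance; taken as it is, the barrier at M06-2X/def2-TZVP misses that at ωB97M-V/def2-TZVP by 0.3 kcal/mol; this step is itself among the 116 steps counted.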